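In `Cc1ccc[n:1]c1.[CH2:4]1[O:6][O:9]1>>Cc1ccc[n+:1]([O-:6])c1.[CH2:4]=[O:9]`, the reacting nitrogen N1 carries no substituent and has on each side a ring carbon bearing one hydrogen, while the methylene carbon C4 carries two hydrogens and is bonded to both O6 and O9. As drawn, from left to right, this step is an oxidation of a pyridine at nitrogen to its N-oxide by a dioxirane. On the left stands the pyridine `Cc1ccc[n:1]c1`, a six-membered ring of five carbons and one nitrogen. Its methyl group is attached to the ring carbon next but one to N1. Beside it stands the dioxirane `[CH2:4]1[O:6][O:9]1`, a three-membered ring of one carbon and two oxygen atoms. Neither molecule bears a formal charge. On the right stands the N-oxide `Cc1ccc[n+:1]([O-:6])c1`, in which N1 bears a formal positive charge and O6, bonded to N1 alone, a formal negative charge. The second product is formaldehyde, `[CH2:4]=[O:9]`, made up of C4, its two hydrogens and O9. The new bond is N1-O6. O6 passes from the three-membered ring to the nitrogen: O6-O9 breaks and O6-C4 breaks. O9-C4 rises to a double bond. Reaction energies are differences between the separate, relaxed molecules of the two sides; the two levels differ in how the energy is computed, not in the structures: the geometries are those of B3LYP-D3(BJ)/def2-SVP; all energies are electronic energies in the gas phase. For this step the calculation gives a reaction energy of -34.0 kcal/mol at B3LYP/def2-SVP and of -34.7 kcal/mol at B3LYP-D3(BJ)/def2-SVP, a shift of -0.7 kcal/mol. Within the class, over 36 counted steps, the shift has its median at -0.7 kcal/mol; -1.3 kcal/mol to -0.3 kcal/mol holds eight of ten; this step, one of those counted, lies inside that span. For a further step in this class, the estimate of the reaction energy at B3LYP-D3(BJ)/def2-SVP is the value at B3LYP/def2-SVP less 0.7 kcal/mol, with a margin of 0.6 kcal/mol, that span's farthest reach from its median; what the margin covers is the shift's spread among the counted steps, not the error of either level; the margin, 0.6 kcal/mol, is more than half of the median's 0.7 kcal/mol: the rule tells which way the reaction energy shifts rather than by how much. Worked on this step, -34.0 kcal/mol less 0.7 kcal/mol makes -34.7 kcal/mol: the value at B3LYP-D3(BJ)/def2-SVP, to the tenth; without the median shift the two values lie 0.7 kcal/mol apart.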